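`COC(OC)[C@H:8]([CH2:9][CH:1]=[CH2:5])[CH:6]=[CH2:3]>>COC(OC)/[CH:8]=[CH:6]\[CH2:3][CH2:5][CH:1]=[CH2:9]`

`c1ccc(O[C@@H:8]([CH2:9][CH:1]=[CH2:5])[CH:6]=[CH2:3])cc1>>c1ccc(O/[CH:8]=[CH:6]\[CH2:3][CH2:5][CH:1]=[CH2:9])cc1`

Taken from left to right as drawn, the one reaction is a Cope rearrangement and so is the other.

The two reactions differ in one group on C8: the dimethoxymethyl member carries a dimethoxymethyl group there, bonded through its central carbon, and the phenoxy member carries a phenoxy group, bonded through its oxygen. On the left-hand side of each reaction stands an open-chain diene in which C8 bears that group and two carbon arms: a vinyl arm of C6 and C3, attached through C6, and an allyl arm of C9, C1 and C5, attached through C9, with C1 and C5 doubly bonded. On the right-hand side stands an open chain with its carbons in the sequence C8, C6, C3, C5, C1, C9, and C9 is a methylene end. For both members, the new bond C5-C3 forms between the two methylene ends of the left-hand side, and C9-C8 breaks. C1-C9 and C8-C6 each rise to a double bond; C5-C1 and C6-C3 each drop to a single bond. The changed group sits directly on an atom whose bonds change, on both sides: on the left-hand side C8 is an end of the breaking bond C9-C8, and on the right-hand side C8 is an end of the double bond C8-C6.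

Two reaction energies within 1.0 kcal/mol of each other are too close to call; otherwise the more negative one is named as the lower; the structures of reactants and products were optimised once, at B3LYP-D3(BJ)/def2-SVP, and both levels use them; a reaction energy is, for both members, the difference between the reactant and the product, each at its lowest located minimum, left-hand side subtracted from right-hand side; the reaction energies compared are electronic ones, for the gas phase.

The dimethoxymethyl member's reaction energy at M06-2X/def2-TZVP amounts to -0.2 kcal/mol, the phenoxy member's to -2.6 kcal/mol; the two differ by 2.4 kcal/mol, with the phenoxy member the lower.

At ωB97M-V/def2-TZVP, -0.5 kcal/mol is computed as the reaction energy of the dimethoxymethyl member, -2.2 kcal/mol as that of the phenoxy member: a difference of 1.7 kcal/mol, and the phenoxy member lies lower.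

The difference, the phenoxy member's reaction energy less the dimethoxymethyl member's, is itself a reaction energy: that of a formal exchange, the phenoxy member's reaction run forwards and the dimethoxymethyl member's run backwards.

The dimethoxymethyl member's reaction energy shifts by -0.3 kcal/mol between M06-2X/def2-TZVP and ωB97M-V/def2-TZVP; the phenoxy member's shifts by +0.4 kcal/mol: the difference goes from -2.4 kcal/mol to -1.7 kcal/mol, a change of 0.7 kcal/mol.

Within the class (247 counted pairs from 191 reactions), this change of level shifts a reaction energy by 0.4 kcal/mol and the difference within a pair by 0.4 kcal/mol, median sizes; in eight pairs out of ten the difference changes by at most 0.7 kcal/mol; of 178 pairs with a lower member at M06-2X/def2-TZVP, that member is still the lower at ωB97M-V/def2-TZVP in 159, the other one in none, and the call is too close in 19; this pair is part of that count.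

For a pair of the class that was not counted, no correction is applied: the difference at M06-2X/def2-TZVP is taken over at ωB97M-V/def2-TZVP, and eight times out of ten that misses by 0.7 kcal/mol or less; in 159 of the 178 ranked pairs the lower member stays the same; in this class one reaction energy alone shifts no more than a difference changes: 0.4 kcal/mol against 0.4 kcal/mol in the median; what is measured is the change of level, not the error of either level.

The rule, applied to this pair, misses by 0.7 kcal/mol, within the 0.7 kcal/mol allowed; the ranking is the same both times: the phenoxy member lies lower at M06-2X/def2-TZVP and at ωB97M-V/def2-TZVP.

How often such an estimate holds was counted on some computed cases of the class; for further cases it may hold less often.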